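The bonds to account for in `O=C(c1ccc(-[c:6]2[n:5][s:8][c:1](=O)[o:2]2)s1)C(F)(F)F>>O=C(c1ccc([C:6]#[N+:5][S-:8])s1)C(F)(F)F.O=[C:1]=[O:2]` are C6-O2 and S8-C1, and both break. The step drawn here, read from left to right, is a loss of carbon dioxide from a 1,3,4-oxathiazol-2-one to a nitrile sulfide.

The reactant `O=C(c1ccc(-[c:6]2[n:5][s:8][c:1](=O)[o:2]2)s1)C(F)(F)F` holds a five-membered ring of the atoms C6, N5, S8, C1 and O2, in that order around the ring, and it carries no formal charge. C1 bears a carbonyl oxygen outside the ring, and its three neighbours are S8, O2 and that oxygen. C6 has N5 and O2 as ring neighbours, and its third partner is a carbon of a thiophene ring. That thiophene bears a trifluoroacetyl group at its other carbon next to sulfur.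

Breaking C6-O2 detaches O2 from the carbon that bears the thiophene, and breaking S8-C1 detaches S8 from the carbonyl carbon. The ring opens at these two places and falls into two molecules. One product, `O=C(c1ccc([C:6]#[N+:5][S-:8])s1)C(F)(F)F`, has the three-atom unit C6, N5, S8 attached to the thiophene, with a formal positive charge on N5 and a formal negative charge on S8, and it is neutral overall. In this molecule C6-N5 is drawn as a triple bond. The other product, `O=[C:1]=[O:2]`, is carbon dioxide, built from C1, O2 and the former carbonyl oxygen. C1-O2 rises to a double bond, and C1 then has these two oxygens as its sole neighbours. Every bond of the two products joins atoms that are already neighbours in the reactant, and the drawing has no bond that forms between new partners.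

The geometries come from B3LYP-D3(BJ)/def2-SVP and stay the same at both levels; by reaction energy is meant the difference between the separate, relaxed molecules of the two sides; all energies are electronic energies in the gas phase. For this step the calculation gives a reaction energy of 8.1 kcal/mol at B3LYP/def2-SVP and of 12.9 kcal/mol at B3LYP-D3(BJ)/def2-SVP; the shift is +4.8 kcal/mol. Within the class, over 261 counted steps, the shift has a median of +4.8 kcal/mol, eight of ten from +4.5 kcal/mol to +5.3 kcal/mol; this step is among those counted and lies inside that span. For a further step in this class, its reaction energy at B3LYP/def2-SVP plus 4.8 kcal/mol stands for the one at B3LYP-D3(BJ)/def2-SVP, with a margin of 0.5 kcal/mol, that span's farthest reach from its median; the margin is on the shift between the two levels alone, not on how accurate either level is. Worked on this step, 8.1 kcal/mol plus 4.8 kcal/mol makes 12.9 kcal/mol: the value at B3LYP-D3(BJ)/def2-SVP, to the tenth. With the geometries unchanged, a better level, ωB97M-V/def2-TZVP, gives this step a reaction energy of +22.7 kcal/mol.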